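One bond has to be made and one broken in `C[SiH:5](C)[O:7]/[CH:1]=[CH:6]\[CH:3]=[N:4]\c1ccoc1>>C[SiH:5](C)[N:4](c1ccoc1)/[CH:3]=[CH:6]\[CH:1]=[O:7]`: N4-Si5 forms and O7-Si5 breaks. The step drawn here, read from left to right, is a 1,5-shift of a silyl group from oxygen to nitrogen. The reactant `C[SiH:5](C)[O:7]/[CH:1]=[CH:6]\[CH:3]=[N:4]\c1ccoc1` is an open chain with the silyl group on O7, a carbon-carbon double bond between C1 and C6, and an imine double bond between C3 and N4. The product `C[SiH:5](C)[N:4](/[CH:3]=[CH:6]\[CH:1]=[O:7])c1ccoc1` is again an open chain, an enamine at one end and an aldehyde at the other, with the silyl group on N4 and the aldehyde carbonyl made up of C1 and O7. Along the chain, C1-O7 rises to a double bond and C3-C6 rises to a double bond, while N4-C3 drops to a single bond and C6-C1 drops to a single bond. The migrating silicon, Si5, carries two methyl groups and one hydrogen. N4 bears a furan ring, attached through the ring carbon next but one to the ring oxygen. As drawn, O7 and C3 stand cis across the carbon-carbon double bond of the reactant, and N4 and C1 stand cis across that of the product. In this class one molecule becomes another; both reaction energies are differences between the reactant and the product, each at its lowest located minimum, product side less reactant side; geometries, harmonic frequencies and energies are all computed at B3LYP-D3(BJ)/def2-SVP in the gas phase. A correction of +0.3 kcal/mol leads from this step's reaction energy of 2.3 kcal/mol in electronic energy to 2.6 kcal/mol with zero-point energy. Every vibration keeps some energy even at absolute zero, its zero-point energy; as many molecules leave as entered, and what changes is how stiff the vibrations are. For the 14,077 computed steps of whatever class in which one molecule becomes another, the largest with 26 non-hydrogen atoms, the corrections centre on a median of 0.0 kcal/mol, with four in five between -0.9 kcal/mol and +1.8 kcal/mol; a step of an unknown class can go by its electronic reaction energy alone, give or take 1.8 kcal/mol. For the 66 steps counted in this class alone the correction has a median of +0.7 kcal/mol and spans +0.3 kcal/mol to +1.0 kcal/mol in four cases of five; this step's own correction lies at the lower end of that range. The finer rule puts the reaction energy with zero-point energy of a further step of the class at its electronic reaction energy plus 0.7 kcal/mol, margin 0.4 kcal/mol, that range's farthest reach from its median; such a margin covers the correction alone and says nothing of how accurate either reaction energy is. This step by the coarser rule: 2.3 kcal/mol unchanged, against 2.6 kcal/mol from the calculation, a gap of 0.3 kcal/mol, inside that rule's margin of 1.8 kcal/mol. The class's rule, worked likewise: 2.3 kcal/mol plus 0.7 kcal/mol gives 3.0 kcal/mol, 0.4 kcal/mol from the computed 2.6 kcal/mol, inside the class's margin of 0.4 kcal/mol; on this step the rule by the count of molecules is the closer of the two.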